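What do the drawn structures show before any energy is asked for? In `C[C:3]([O:1][C@@H:6](C(N)=O)[CH:9]=[CH2:7])=[CH2:8]` the oxygen O1 links two carbons. One is C3, which bears a methyl group and a double bond to the methylene C8. The other is C6, which bears the amide group and the vinyl unit made of C9 and C7. On the way to `C[C:3](=[O:1])[CH2:8][CH2:7]/[CH:9]=[CH:6]\C(N)=O` the C8-C7 bond forms and the O1-C6 bond breaks. C3-O1 rises to a double bond, and so does C6-C9. C8-C3 drops to a single bond, and so does C9-C7. At the transition state the reacting atoms form a ring of six atoms, a chair.

How high should the climb be? The forecaster reasoned that the methyl group on C3 would ease the growth of ketone character there. It reasoned that the amide group on C6 would have to stand pseudo-axial on the way to the cis alkene, and that this would cost energy. Weighing the two, it expected a barrier toward the top of the usual range.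

What of the energy released? The forecaster expected a clear drop from trading the enol ether for a ketone. It thought that conjugation of the new alkene with the amide would add to the drop, and that the cis arrangement would take some of it back.

A number needs its convention: barriers are counted from the reactant at its lowest located minimum; unless something else is named they are given in electronic energy, in the gas phase, at ωB97M-V/def2-TZVP//B3LYP-D3(BJ)/def2-SVP. The saddle point then stands at a barrier in electronic energy above the reactant at its lowest located minimum at ωB97M-V/def2-TZVP//B3LYP-D3(BJ)/def2-SVP in the gas phase that comes to 32.6 kcal/mol. On the climb, the blind forecast of 29.0 kcal/mol for the barrier in electronic energy above the reactant at its lowest located minimum at ωB97M-V/def2-TZVP//B3LYP-D3(BJ)/def2-SVP in the gas phase came out 3.6 kcal/mol too low. The blind forecast of -20.0 kcal/mol for the reaction energy in electronic energy between the separate, relaxed molecules of the two sides at ωB97M-V/def2-TZVP//B3LYP-D3(BJ)/def2-SVP in the gas phase came out 2.3 kcal/mol too high.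

Which barrier do the same geometries give with another method? The answer comes level by level: keeping the structures of the saddle point and of the minima on both sides as B3LYP-D3(BJ)/def2-SVP gave them, the barrier in electronic energy above the reactant at its lowest located minimum in the gas phase is 25.4 kcal/mol at B3LYP-D3(BJ)/def2-SVP, 25.5 kcal/mol at B3LYP-D3(BJ)/def2-TZVP, 32.5 kcal/mol at ωB97X-D/def2-SVP and 32.6 kcal/mol at ωB97M-V/def2-TZVP. With the basis set changed, set against B3LYP-D3(BJ)/def2-SVP, B3LYP-D3(BJ)/def2-TZVP//B3LYP-D3(BJ)/def2-SVP moves the barrier, counted from the reactant at its lowest located minimum, by 0.1 kcal/mol, which counts as about the same, both in electronic energy in the gas phase. With the functional changed, set against B3LYP-D3(BJ)/def2-SVP, ωB97X-D/def2-SVP//B3LYP-D3(BJ)/def2-SVP raises the barrier, counted from the reactant at its lowest located minimum, by 7.1 kcal/mol, both in electronic energy in the gas phase.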